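`O=[C:8]([N:3]=[N+:2]=[N-:7])[c:4]1cccc(-c2ccccc2Cl)c1`

What does this step do to its bonds, and what barrier does it carry?

On the carbonyl carbon C8 sit a double-bonded oxygen, the azide chain through N3 and the ring carbon C4, as drawn in `O=[C:8]([N:3]=[N+:2]=[N-:7])[c:4]1cccc(-c2ccccc2Cl)c1>>[N:7]#[N:2].O=[C:8]=[N:3][c:4]1cccc(-c2ccccc2Cl)c1`. As drawn, from left to right, this step is a Curtius rearrangement.

The reactant `[N-:7]=[N+:2]=[N:3][C:8](=O)[c:4]1cccc(-c2ccccc2Cl)c1` is an acyl azide, a single molecule whose chain runs from N3 through N2 to N7 by drawn double bonds. N2 carries a formal positive charge and N7 a formal negative charge. N3 has no formal charge and is bonded to C8 and N2 alone. None of C8, N3, N2 or N7 carries a hydrogen. C4 belongs to a benzene ring, and both ring neighbours of C4 carry hydrogen. Meta to C4 stands a second benzene ring, and the chlorine on that second ring stands ortho to the bond between the two rings.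

One molecule gives two products here. In this step C4-C8 breaks and N3-N2 breaks, and a new bond C4-N3 forms. C8-N3 rises to a double bond, and N2-N7 rises to a triple bond. N2 and N7 leave as dinitrogen, `N#N`, and the formal charges of the azide chain are gone. The other product, `O=[C:8]=[N:3][c:4]1cccc(-c2ccccc2Cl)c1`, is an aryl isocyanate: C4 now bears N3, and C8 now bears N3 and the oxygen alone, with a double bond to each. The chlorine and both benzene rings stand in this product as they stood in the reactant.

The geometries come from B3LYP-D3(BJ)/def2-SVP; the barriers, electronic energies in the gas phase, count from the reactant at its lowest located minimum. From B3LYP-D3(BJ)/def2-SVP to B3LYP-D3(BJ)/def2-TZVP this step's barrier goes from 40.9 kcal/mol to 34.2 kcal/mol: by -6.7 kcal/mol. The 203 steps of its class computed alike show -5.7 kcal/mol in the median for that change, eight of ten between -6.8 kcal/mol and -5.2 kcal/mol: this step lies inside that span. The barrier at B3LYP-D3(BJ)/def2-SVP with the class's median added came within 1.1 kcal/mol of the barrier at B3LYP-D3(BJ)/def2-TZVP in eight of ten or more of these steps: allow for as much on a next step of the class. Tried on this step: 35.2 kcal/mol expected, 34.2 kcal/mol found at B3LYP-D3(BJ)/def2-TZVP: off by 1.0 kcal/mol, inside the allowance.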